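Let us begin at the reactant end of the path, where no bond has started to change, and put the whole step on the board: `C1CC1[C:2](C1CC1)=[S+:6][O-:1].C[C:3]#[C:9]Br>>C[C:3]1=[C:9](Br)[C:2](C2CC2)(C2CC2)[S:6][O:1]1`.

The step drawn here, read from left to right, is a 1,3-dipolar cycloaddition of a sulfine (a thiocarbonyl oxide) to an alkyne.

What do you have in the sulfine, `[O-:1][S+:6]=[C:2](C1CC1)C1CC1`? You have a chain of three atoms: C2, S6 and O1. C2 is joined to S6 by a double bond and S6 is joined to O1 by a single bond as drawn, with a formal plus charge on S6 and a formal minus charge on O1. What stands on C2? Two cyclopropyl groups stand there, one on each side, and each of them keeps its three-membered ring through the whole step. S6 and O1 carry no further group.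

And the alkyne, `C[C:3]#[C:9]Br`? Its reacting atoms are C3 and C9, joined by a triple bond. A methyl group stands on C3 and a bromine atom stands on C9.

Which atoms meet? Read that off the product, `C[C:3]1=[C:9](Br)[C:2](C2CC2)(C2CC2)[S:6][O:1]1`. C9, the carbon with the bromine, is bound to C2, so C2-C9 is a new bond. C3, the carbon with the methyl group, is bound to O1, so O1-C3 is a new bond. Two bonds form, then, one at each end of the chain of three atoms.

What becomes of the bonds already there? C2-S6 drops to a single bond. C9-C3 drops to a double bond, and that double bond keeps the methyl group on C3 and the bromine atom on C9. O1-S6 is drawn as a single bond on both sides of the arrow, while the two formal charges of the sulfine are gone from the drawn product.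

Now walk round the product. Starting at O1 you pass C3, C9, C2 and S6 and come back to O1, which makes a ring of five atoms as drawn. C2 now has four single bonds: to its two cyclopropyl groups, to S6 and to C9.

Then go back to the point between the two ends. At the saddle point, the reacting atoms form a ring of five atoms. How far along the path does that point stand?

How far a bond has come means the share that it has made of its change in Wiberg bond order between the path's two ends; energies are electronic, at B3LYP-D3(BJ)/def2-SVP, in the gas phase, counted from the complex of the two partners. The step has a barrier of 22.8 kcal/mol and a reaction energy of -54.2 kcal/mol. The saddle point in numbers: C2-C9 2.33 Å (bond order 0.28) and O1-C3 2.14 Å (bond order 0.28). The 405 steps of its class, computed alike, have a median of 30% for how far the two forming bonds have come at the saddle point, and eight of ten lie between 28% and 31%; here it is 27% on the mean: this step lies at the lower edge of that span, within a point of its end. Up to a reaction energy of -57.5 kcal/mol, their median, these steps make up the more downhill half, with saddle points at a median of 29%; the other half at 30%: within a point of each other: in this class the two halves do not part; this step is of the less downhill half. Three classes computed alike, in the order of their median reaction energies, each with that median and with the median of how far the bonds have come at its saddle points: this step's class, 405 steps: -57.5 kcal/mol, 30%; a four-electron ring opening of a 2H-oxete, 209 steps: -27.6 kcal/mol, 48%; a 1,5-shift of an acyl group between the two oxygens of an enol ester of a 1,3-dicarbonyl compound, 73 steps: +0.3 kcal/mol, 50%. Within 2 points of the median of this step's class: there lie eight of ten or more of its steps, and so much a next step of the class has to allow for. Oxidised sulfur needs a larger basis than def2-SVP. With the geometries unchanged, a better level, ωB97M-V/def2-TZVP, gives this step a barrier of 28.8 kcal/mol and a reaction energy of -48.4 kcal/mol. At ωB97M-V/def2-TZVP the median reaction energy for this step's class would be about -50 kcal/mol in place of -57.5 kcal/mol.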